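`COC(=O)O[C@H]1C[C@@:2]2(C)[N:1]=[N:7][C@@H:9]1[N:5]=[N:6]2`

The bonds to settle are C2-N6 and N5-C9, both labelled in `COC(=O)O[C@H]1C[C@@:2]2(C)[N:1]=[N:7][C@@H:9]1[N:5]=[N:6]2>>COC(=O)O[C@H]1C[C:2](C)=[N:1][N:7]=[CH:9]1.[N:5]#[N:6]`. As drawn, from left to right, this step is a retro-Diels-Alder loss of dinitrogen from the bicyclic adduct of an azine and an alkene. The reactant is a bicycle with two bridgehead carbons, C2 and C9, linked by three bridges of two atoms each. One bridge is the N1 and N7 pair, joined by a double bond; another is the N5 and N6 pair, also joined by a double bond; the third is a methylene carbon next to a ring carbon that carries the methyl carbonate group through oxygen. Any two bridges make a six-membered ring. C2 bears a methyl group and is bonded to N1, N6 and the methylene carbon. C9 bears a hydrogen and is bonded to N7, N5 and the carbon with the carbonate. C2-N6 breaks and N5-C9 breaks, and N5 and N6 leave as dinitrogen, with a triple bond between them. The new ring is a single six-membered one: C2-N1 rises to a double bond, C9-N7 rises to a double bond, and N7-N1 drops to a single bond. Geometries from B3LYP-D3(BJ)/def2-SVP; on them electronic energies in the gas phase, barriers from the reactant at its lowest located minimum. From M06-2X/def2-TZVP to ωB97M-V/def2-TZVP this step's barrier goes from 11.2 kcal/mol to 12.3 kcal/mol: by +1.1 kcal/mol. The class's own record, 376 steps computed alike: a median move of +1.3 kcal/mol, eight of ten from +1.2 kcal/mol to +1.5 kcal/mol: this step lies under the lower end of that span. Take the barrier at M06-2X/def2-TZVP of a next step computed alike and add the median of its class; the barrier at ωB97M-V/def2-TZVP should lie within 0.2 kcal/mol of that: eight of ten or more of the counted steps lay inside. With nothing added this step's barriers at M06-2X/def2-TZVP and at ωB97M-V/def2-TZVP lie 1.1 kcal/mol apart; adding the median gives 12.5 kcal/mol and leaves 0.2 kcal/mol: within the allowance; that allowance is the span's longer side from the median: a step can lie beyond the end nearer the median and within the allowance. This step belongs to the 376 steps counted.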